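`FC(F)(F)/[CH:1]=[CH:9]/[CH+][CH:4]=[CH2:6]`

Notes to self on a matched pair. Both reactants are open chains of five carbons carrying a positive charge, with a methylene end at C6 and a substituted end at C1. `[CH2:6]=[CH:4][CH+]/[CH:9]=[CH:1]/C(F)(F)F` has the trifluoromethyl group on C1, and `[CH2:6]=[CH:4][CH+]/[CH:9]=[CH:1]/[Br:3]` has a bromine atom there. Nothing else differs. The new bond is C6-C1, which joins the two ends of the chain, and the varied group stands directly on an atom that gains a bond. As drawn, C6-C4 drops to a single bond, C9-C1 drops to a single bond and the bond from C9 to the central carbon rises to a double bond. The products are drawn with a five-membered ring. In them C1 is a saturated ring carbon and the positive charge is drawn at C4.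

The forecaster reasoned that a lone pair on bromine would donate into the empty orbital at the charged end and stabilise the open reactant. That stabilisation would be lost as C1 pyramidalised on the way to the transition state, and the barrier of the bromo member should go up. The trifluoromethyl group was expected to destabilise the open cation, and that penalty should ease as the charge moved away from C1. The forecaster concluded that the trifluoromethyl member would have the lower barrier, and that the gap between the two members should be more than marginal.

Energies first: barriers are counted from the reactant at its lowest located minimum; unless something else is named they are given in electronic energy, in the gas phase, at ωB97M-V/def2-TZVP//B3LYP-D3(BJ)/def2-SVP. The blind forecast that the trifluoromethyl member would have the lower barrier holds: the barrier in electronic energy above the reactant at its lowest located minimum at ωB97M-V/def2-TZVP//B3LYP-D3(BJ)/def2-SVP in the gas phase for the trifluoromethyl member, 10.0 kcal/mol, is lower than that for the bromo member, 12.8 kcal/mol. On the size of the effect, the blind forecast of 4.0 kcal/mol for the gap by which the trifluoromethyl member would lie below the other, both barriers taken in electronic energy above the reactant at its lowest located minimum at ωB97M-V/def2-TZVP//B3LYP-D3(BJ)/def2-SVP in the gas phase, came out 1.2 kcal/mol too large, which counts as a hit. Going from one member to the other, the barrier in electronic energy above the reactant at its lowest located minimum at ωB97M-V/def2-TZVP//B3LYP-D3(BJ)/def2-SVP in the gas phase of the bromo member lies 2.8 kcal/mol above that of the trifluoromethyl member. From the energies of the geometry optimisations, the barrier in electronic energy above the reactant at its lowest located minimum at B3LYP-D3(BJ)/def2-SVP in the gas phase for the trifluoromethyl member, 12.4 kcal/mol, is lower than that for the bromo member, 16.9 kcal/mol.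

Now the transition states themselves. For what comes next, charges are IAO charges and bond orders are Wiberg bond orders in the IAO basis, at B3LYP-D3(BJ)/def2-SVP. The group sits on C1. The thing to ask of each transition state is how close C6 has come to that carbon. C6-C1 at the transition state of the bromo member, 2.15 Å, is shorter than that bond at the transition state of the trifluoromethyl member, 2.29 Å. As for position along the path, the transition state is early in both members. Then the two atoms of the new bond, starting from the one that carries the group. At the substituted end, the charge on C1 at the transition state of the bromo member, -0.14 e, is more negative than that at the transition state of the trifluoromethyl member, -0.07 e. At the methylene end, the charge on C6 at the transition state of the trifluoromethyl member, -0.13 e, is more positive than that at the transition state of the bromo member, -0.18 e. As for where the step ends, the reaction energy in electronic energy between the separate, relaxed molecules of the two sides at ωB97M-V/def2-TZVP//B3LYP-D3(BJ)/def2-SVP in the gas phase for the bromo member, -11.3 kcal/mol, is higher than that for the trifluoromethyl member, -22.5 kcal/mol.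

Does the charge on C6 go along with the barrier here?

In this pair the lower barrier in electronic energy above the reactant at its lowest located minimum at ωB97M-V/def2-TZVP//B3LYP-D3(BJ)/def2-SVP in the gas phase goes with the less negative charge on C6 at the transition state.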